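`Cl/[CH:5]=[CH:8]/[O:4][CH2:7][C:9]#[CH:3]`

The bond to be made is C5-C3 and the bond to be broken is O4-C7, as `Cl/[CH:5]=[CH:8]/[O:4][CH2:7][C:9]#[CH:3]>>Cl[C@H:5]([CH:3]=[C:9]=[CH2:7])[CH:8]=[O:4]` has them. As drawn, from left to right, this step is a propargyl Claisen-type [3,3]-sigmatropic rearrangement to an allene.

What is the reactant? It is an open-chain ether, and O4 links two carbon groups. On one side stands a chlorovinyl group: C8 bears O4 and one hydrogen, and C5, joined to C8 by a double bond, bears the chlorine and one hydrogen. As drawn, the chlorine and O4 stand trans across C5-C8. On the other side stands the propargyl group: C7 is a methylene carbon bonded to O4, C9 is the inner alkyne carbon with no hydrogen, and C3 is the alkyne end with one hydrogen.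

Where do the two reacting ends lie? The chain runs C5, C8, O4, C7, C9, C3, and the atoms that must bond are its two ends. At the saddle point the reacting atoms form a ring of six atoms.

What of the other four bonds along the chain? C8-O4 rises to a double bond. C5-C8 drops to a single bond. C7-C9 rises to a double bond. C9-C3 drops from a triple to a double bond.

What is new in the product? It holds an aldehyde group at C8 and an allene running from C3 through C9 to the methylene carbon C7. C5 is now a stereocentre, bearing the chlorine, one hydrogen, C8 and C3. No hydrogen changes its atom: C5, C8 and C3 each keep one, and C7 keeps two.

Gas phase, electronic energies, barriers from the reactant at its lowest located minimum; the geometries come from B3LYP-D3(BJ)/def2-SVP. This step's barrier reads 28.2 kcal/mol at B3LYP/def2-SVP and 25.6 kcal/mol at B3LYP-D3(BJ)/def2-SVP, a move by -2.6 kcal/mol. In its class, 112 steps computed alike, the same change comes to -2.3 kcal/mol in the median and to between -3.9 kcal/mol and -1.1 kcal/mol in eight of ten: this step lies inside that span. For a next step of this class computed alike: add the class's median to the barrier at B3LYP/def2-SVP and allow for 1.6 kcal/mol: so near the sum came to the barrier at B3LYP-D3(BJ)/def2-SVP in eight of ten or more of these steps. For this step too the sum came within the allowance: 25.9 kcal/mol, 0.3 kcal/mol from its barrier at B3LYP-D3(BJ)/def2-SVP.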